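The forecaster thought of an electron-poor tetrazine ring and a pinched cyclobutene double bond. I write the reaction down: `c1cccc2n(c([C@H](C(C)C)NC(=O)c3ccc(-[c:1]4[n:8][n:6][c:4](C)[n:7][n:5]4)cc3)nc21)Cc1ccc(Cl)cc1.C1C[CH:2]=[CH:11]1>>C1[C@H:11]2[C@@H:2](C1)[C@@:4]1(C)[N:7]=[N:5][C@:1]2(c2ccc(C(N[C@H](c3n(Cc4ccc(cc4)Cl)c4c(cccc4)n3)C(C)C)=O)cc2)[N:8]=[N:6]1`. The forecaster had the drawings, the changing bonds, the method and the questions, and no number.

I read the labels. C1 bears the aryl ring and C4 bears the methyl group. Each is bonded to two ring nitrogens. The cyclobutene ring has four members. C2 and C11 are its alkene carbons. C1-C11 forms. C4-C2 forms. In the product N6 and N8 are joined by a double bond, and so are N5 and N7, while C2-C11 has dropped to a single bond and the bonds from C1 and C4 to nitrogen are all single. The drawing shows a cycloaddition of an alkene to a tetrazine, as far as the bicycle that still holds nitrogen.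

Now the height of the barrier. I take the forecaster's points one at a time. The forecaster reasoned that the pinched double bond would be raised in energy and would react more readily than an ordinary alkene. It thought that the methyl group would donate slightly into the tetrazine and work against the reaction. It judged that the aryl ring would give only a small offset through its para amide carbonyl. The forecaster reasoned that contacts between the partners would be partly lost on the climb and would add to the barrier. The forecaster inferred one figure for the barrier from these points.

Next the two forming bonds. The forecaster argued that bonding at C1 would cost the aryl ring its conjugation with the tetrazine. It reasoned that attack at C4 would let the developing charge spread toward the aryl-bearing side. The forecaster concluded that C4-C2 should be the shorter forming bond at the saddle point and that C1-C11 should be the longer. It guessed one length for each.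

I turn to the calculation. The energies and structures were produced by OrbMol v2, which is a neural network potential. The potential mimics ωB97M-V with def2-TZVPD. Energies and geometries both include a correction from a small network trained on similar steps at the potential's target DFT level. Gas-phase electronic energy is meant, counted from the complex of the two partners.

I take the height. For this step the calculation gives a barrier that comes to 15.7 kcal/mol. The blind forecast of 16.0 kcal/mol for the barrier proved 0.3 kcal/mol too high. The whole step carries a reaction energy that comes to -22.7 kcal/mol from the first minimum to the last. Just one starting arrangement and conformer of the partners was followed.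

Now the bonds. Charges and Wiberg bond orders were computed with GFN2-xTB. In the product I read C1-C11 measuring 1.55 Å at the product end of the path and C4-C2 measuring 1.54 Å at the end of the path.

I go to the saddle point. The alkene bond shows C11-C2 with a bond order of 1.52 at the transition state. Around C1 I note N8-C1 with a bond order of 1.23 and C1-N5 with a bond order of 1.24. Around C4 I note C4-N6 with a bond order of 1.22 and C4-N7 with a bond order of 1.23. The nitrogen pairs show N6-N8 with a bond order of 1.54 and N5-N7 with a bond order of 1.54. The forming bonds show C1-C11 with a bond order of 0.27 and C4-C2 with a bond order of 0.32.

Last, the distances. The optimised saddle point has C1-C11 of length 2.19 Å. The guess of 2.29 Å for C1-C11 lay 0.10 Å too long. The other forming bond shows C4-C2 of length 2.11 Å in the transition structure. The forecast of 2.20 Å for C4-C2 was 0.09 Å too long.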